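The reaction as drawn, `Clc1ccccc1[C:3]1=[CH:4][CH2:1][CH:10]=[CH:9][CH2:11]1>>Clc1ccccc1-[c:3]1[cH:4][cH:1][cH:10][cH:9][cH:11]1.[H][H]`, carries an ortho-chlorophenyl group on C3, and C3 is bonded directly to C11, one of the two carbons that give up a hydrogen. The step drawn here, read from left to right, is a loss of dihydrogen from a cyclohexa-1,4-diene to an arene. The reactant `Clc1ccccc1[C:3]1=[CH:4][CH2:1][CH:10]=[CH:9][CH2:11]1` has a six-membered carbon ring whose atoms run C3, C4, C1, C10, C9, C11 and back to C3. Two of these atoms are methylene carbons, C1 and C11, and two ring atoms separate them along each path around the ring. C1 bears H1 and a second hydrogen, and its ring neighbours are C4 and C10. C11 bears H11 and a second hydrogen, and its ring neighbours are C9 and C3. The two double bonds of the ring are C4-C3 and C9-C10. C4, C9 and C10 each carry one hydrogen, and neither C1 nor C11 carries any group other than hydrogen. The chlorine stands on the aryl ring, at the carbon adjacent to the one bonded to C3. H1-C1 and C11-H11 break, and H1-H11 is the new bond, in dihydrogen `[H][H]`. Within the ring, C1-C4, C1-C10, C3-C11 and C11-C9, single as drawn in the reactant, gain double-bond character, while C4-C3 and C9-C10, double as drawn, give up double-bond character. New in the product `Clc1ccccc1-[c:3]1[cH:4][cH:1][cH:10][cH:9][cH:11]1` is a second arene ring on the same six carbons, in which C1 and C11 each bear one hydrogen and C3 bears the ortho-chlorophenyl group. Gas phase, electronic energies, barriers from the reactant at its lowest located minimum; the geometries come from B3LYP-D3(BJ)/def2-SVP. This step's barrier is 49.1 kcal/mol at B3LYP/def2-SVP and 46.7 kcal/mol at B3LYP-D3(BJ)/def2-SVP: it moves by -2.4 kcal/mol. The class's own record, 73 steps computed alike: a median move of -2.3 kcal/mol, eight of ten from -2.5 kcal/mol to -1.8 kcal/mol: this step lies inside that span. For a next step of this class computed alike: add the class's median to the barrier at B3LYP/def2-SVP and allow for 0.5 kcal/mol: so near the sum came to the barrier at B3LYP-D3(BJ)/def2-SVP in eight of ten or more of these steps. For this step too the sum came within the allowance: 46.8 kcal/mol, 0.1 kcal/mol from its barrier at B3LYP-D3(BJ)/def2-SVP.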